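`CC(C)(C)O[C:4]1=[CH:2][C:1](=[O:5])[C:6](=[O:8])[N:9]1C`

The bonds to name here are N9-C6 and C6-C1, and you can read them off the reaction as drawn: `CC(C)(C)O[C:4]1=[CH:2][C:1](=[O:5])[C:6](=[O:8])[N:9]1C>>CC(C)(C)O/[C:4](=[N:9]\C)[CH:2]=[C:1]=[O:5].[C-:6]#[O+:8]`. As drawn, from left to right, this step is a loss of carbon monoxide from a pyrrole-2,3-dione to an imidoylketene. What stands on the left? A five-membered ring with one nitrogen. Go round it from N9 and you meet C6, C1, C2 and C4, with C4 bonded back to N9. N9 carries a methyl group, C6 carries O8 and C1 carries O5 as carbonyl oxygens, C2 carries one hydrogen, and C4 carries a tert-butoxy group through its oxygen. C2-C4 is the ring's double bond. What stands on the right? Two molecules. One is carbon monoxide, `[C-:6]#[O+:8]`, made of C6 and O8 alone. The other is an open chain, `C/[N:9]=[C:4](/[CH:2]=[C:1]=[O:5])OC(C)(C)C`, running N9, C4, C2, C1, O5. Which bonds are gone? N9-C6 and C6-C1 break. Which are new? No pair of atoms is joined on the right that stands unjoined on the left. N9-C4 rises to a double bond, C2-C4 drops to a single bond, and C1-C2 rises to a double bond. C6-O8, double on the left, is drawn triple on the right, with a formal negative charge on C6 and a formal positive charge on O8. The comparison is of electronic energies in the gas phase; reaction energies are differences between the separate, relaxed molecules of the two sides; the geometries come from B3LYP-D3(BJ)/def2-SVP and stay the same at both levels. This step's reaction energy reads 43.1 kcal/mol at B3LYP-D3(BJ)/def2-SVP and 34.8 kcal/mol at B3LYP-D3(BJ)/def2-TZVP: the reaction energy shifts by -8.3 kcal/mol. In this class, with 226 steps counted, the median shift is -9.1 kcal/mol and eight of ten fall between -9.6 kcal/mol and -8.5 kcal/mol; among those counted, this step lies over that span. As to a further step of the class, take 9.1 kcal/mol off the value at B3LYP-D3(BJ)/def2-SVP, and the result estimates its reaction energy at B3LYP-D3(BJ)/def2-TZVP; the margin is 0.6 kcal/mol, as far as that span reaches from the median; that margin is on the change of level alone. This step by the rule: 43.1 kcal/mol less 9.1 kcal/mol comes to 34.0 kcal/mol; at B3LYP-D3(BJ)/def2-TZVP the calculation gives 34.8 kcal/mol, a gap of 0.8 kcal/mol, outside the margin.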